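The bonds to be made and broken carry their heavy-atom labels in the reaction as drawn: `C[Si](C)(C)O[CH2:8][CH2:5][O:3][CH:1]=[O:4]>>C[Si](C)(C)O[CH:8]=[CH2:5].[O:3]=[CH:1][OH:4]`. As drawn, from left to right, this step is an ester pyrolysis (syn elimination of an acid from a carboxylic or carbonic ester). One bond forms, H8-O4, and two break, H8-C8 and C5-O3; three further bonds change their order, C8-C5, O3-C1 and C1-O4. The reactant `C[Si](C)(C)O[CH2:8][CH2:5][O:3][CH:1]=[O:4]` is a formate ester built on a two-carbon chain, and that chain consists of C5 and C8, joined by a single bond. C5 is a methylene carbon bearing the ester oxygen O3, and O3 links it to the formyl carbon C1. C1 carries one hydrogen and is joined to the carbonyl oxygen O4 by a double bond. C8 is the other methylene carbon: it bears H8, a second hydrogen, and an oxygen that carries a trimethylsilyl group. The silicon and its three methyl groups take part in none of the bond changes. The hydrogen H8 passes from C8 to O4, the carbonyl oxygen, and C5 keeps both of its hydrogens. At the saddle point the reacting atoms form a ring of six atoms: H8, C8, C5, O3, C1 and O4. C8-C5 rises to a double bond in `[CH2:5]=[CH:8]O[Si](C)(C)C`, a silyl enol ether in which C8 bears the silyloxy group and one hydrogen. O3-C1 rises to a double bond and C1-O4 drops to a single bond, and O4 now bears the former H8 in `O=CO`, formic acid. Gas phase, electronic energies, barriers from the reactant at its lowest located minimum; the geometries come from B3LYP-D3(BJ)/def2-SVP. This step's barrier is 59.7 kcal/mol at M06-2X/def2-TZVP and 57.0 kcal/mol at ωB97M-V/def2-TZVP: it moves by -2.7 kcal/mol. In its class, 151 steps computed alike, the same change comes to -2.5 kcal/mol in the median and to between -2.8 kcal/mol and -1.5 kcal/mol in eight of ten: this step lies inside that span. A next step of this class computed alike: its barrier at M06-2X/def2-TZVP plus the class's median, give or take 1.0 kcal/mol, is what to expect at ωB97M-V/def2-TZVP: it held in eight of ten or more of these steps. This step's own sum, 57.2 kcal/mol, misses its barrier at ωB97M-V/def2-TZVP by 0.2 kcal/mol: within the allowance; with nothing added the two barriers lie 2.7 kcal/mol apart; this step is one of the 151 steps counted.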